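Before any calculation, a forecaster had the drawn structures of the reactants and the product, the list of bonds that change, the level and the medium. It had no energy, no length and no charge. Partner A is `C[CH:1]=[C:7]=O`, which bears C1 and C7, and partner B is `[O:6]=[CH:2]CC(F)F`, which bears C2 and O6. In partner A, C1 carries a methyl group and one hydrogen and is double-bonded to C7, and C7 is double-bonded in turn to a terminal oxygen. In partner B, C2 is the aldehyde carbon: it is double-bonded to O6, carries one hydrogen, and is joined through a methylene group to a difluoromethyl group. The drawn product holds a four-membered ring with one oxygen in it. On the way there C1-C2 forms and C7-O6 forms, while C1-C7 drops to a single bond and C2-O6 drops to a single bond. The terminal oxygen of partner A stays outside the ring as a carbonyl group, the methyl group stays on C1, and the fluorinated chain stays on C2.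

The forecaster pictured the step as a cycloaddition of a ketene with an aldehyde. It reasoned that O6 would attack the electrophilic carbon C7. It expected C7-O6 to be the shorter of the two new contacts at the transition state, and it expected C1-C2 to stay long and weak. The forecaster judged the transition state central, with one bond partly formed and the other barely begun. The forecaster argued that building a four-membered ring from two separate molecules should carry a large entropic cost. It expected the difluoromethyl group to draw electron density through the chain and to make O6 a weaker nucleophile, which should add to the barrier. The forecaster concluded with one estimate for the barrier and one for each new bond length.

Along the computed reaction coordinate, the path runs in one stage. The optimised structure of the saddle point has a C1-C2 distance of 2.25 Å at the transition state. The forecast of 2.30 Å for C1-C2 was 0.05 Å too long, which counts as a hit. Next comes a C7-O6 distance of 1.87 Å. The forecast of 1.72 Å for C7-O6 was 0.15 Å too short, which counts as a hit. The completed ring then carries a C1-C2 distance of 1.55 Å at the product end of the path and a C7-O6 distance of 1.37 Å.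

Lengths alone leave open how much bonding exists at the saddle point. Bond orders are Wiberg bond orders in the IAO basis and charges are IAO charges, at B3LYP-D3(BJ)/def2-SVP. The bond order of C1-C2 at the transition state, 0.32, and that of C7-O6, 0.37, are about the same. The other two changing bonds stand at a C1-C7 bond order of 1.38 at the transition state and a C2-O6 bond order of 1.40. In terms of progress, C1-C2 has made 32% of its change in bond order, and C7-O6 has made 35% of its change in bond order. On average the two forming bonds stand at 34% of their change in bond order, and the calculation assigns a synchronicity of 0.96 at the transition state. At the transition state, C7-O6 and C1-C2 are about equally far along. The two bonds are thus more evenly advanced than in the forecast, which had one partly formed and the other barely begun. As for the place of the saddle point on the path, the blind forecast that the transition state would be central does not hold: the saddle point is early.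

Charge is the next question. Partner A shows a charge of -0.34 e on C1 at the reactant end of the path and a charge of -0.26 e on C1 at the transition state. Its second reacting carbon shows a charge of 0.41 e on C7 at the reactant end of the path and a charge of 0.45 e on C7 at the transition state. Partner B shows a charge of 0.27 e on C2 at the reactant end of the path and a charge of 0.23 e on C2 at the transition state. Its oxygen shows a charge of -0.37 e on O6 at the reactant end of the path and a charge of -0.44 e on O6 at the transition state. Partner A has given up 0.08 e of charge at the transition state, and partner B has taken up 0.08 e of charge at the transition state.

The energies remain. For these, energies are given in free energy (harmonic, 1 M) at ωB97M-V/def2-TZVP//B3LYP-D3(BJ)/def2-SVP in the gas phase, unless something else is named, and a barrier is counted from the separated molecules. The balance of the whole step is a reaction energy of -19.1 kcal/mol in free energy (harmonic, 1 M) between the separate, relaxed molecules of the two sides at ωB97M-V/def2-TZVP//B3LYP-D3(BJ)/def2-SVP in the gas phase. Bringing the partners into their saddle-point shapes has its price: the electronic distortion energy of partner B at B3LYP-D3(BJ)/def2-SVP in the gas phase, 8.2 kcal/mol, is smaller than that of partner A, 17.9 kcal/mol. Next comes an electronic interaction energy of -7.3 kcal/mol between the two distorted partners at the transition state at B3LYP-D3(BJ)/def2-SVP in the gas phase. The calculation assigns the step an 18.9 kcal/mol barrier in electronic energy above the separated molecules at B3LYP-D3(BJ)/def2-SVP in the gas phase. The figure for the step under the convention above is a 35.7 kcal/mol barrier in free energy (harmonic, 1 M) above the separated molecules at ωB97M-V/def2-TZVP//B3LYP-D3(BJ)/def2-SVP in the gas phase. The blind forecast of 31.0 kcal/mol for the barrier in free energy (harmonic, 1 M) above the separated molecules at ωB97M-V/def2-TZVP//B3LYP-D3(BJ)/def2-SVP in the gas phase was 4.7 kcal/mol too low.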